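How far along its path does the saddle point of this step lie, and does that go with the other steps of its class?

Let us take it slowly, and start with the groups at the reacting atoms in `CC(=O)[C:5]#[N+:1][O-:9].O=C/[CH:3]=[CH:7]/c1ccco1>>CC(=O)[C:5]1=[N:1][O:9][C@@H:3](C=O)[C@@H:7]1c1ccco1`. Read the left side one molecule at a time. One molecule, `CC(=O)[C:5]#[N+:1][O-:9]`, is a nitrile oxide: C5 is triple-bonded to N1, N1 carries the formal positive charge, and O9, bonded to N1, carries the formal negative charge. This chain of three atoms has one substituent, the acetyl group on C5, whose carbonyl carbon is bonded directly to C5 and carries a methyl group. The other molecule, `O=C/[CH:3]=[CH:7]/c1ccco1`, is an alkene with its double bond between C3 and C7. Each of these two carbons has one hydrogen and one substituent. C3 bears a formyl group, an aldehyde carbonyl attached directly to it. C7 bears a furan ring, joined through the ring carbon next to the ring oxygen. A carbonyl group thus stands directly on C5, and another directly on C3.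

The step drawn here, read from left to right, is a 1,3-dipolar cycloaddition of a nitrile oxide to an alkene.

Now follow the atoms across the arrow. Every atom of the two reactants stands in the one product, `CC(=O)[C:5]1=[N:1][O:9][C@@H:3](C=O)[C@@H:7]1c1ccco1`. C5 is joined to C7, and C5-C7 is a new bond. O9 is joined to C3, and O9-C3 is a new bond. Those are the two bonds that form: the two ends of the nitrile oxide chain, C5 and O9, each take one alkene carbon. The carbon with the acetyl group meets the carbon with the furan ring, and the oxygen meets the carbon with the formyl group. C7-C3 drops to a single bond. C5-N1, drawn triple on the left, is drawn double on the right. The formal charges on N1 and O9 are gone from the product, and a ring runs from C5 through N1, O9, C3 and C7 back to C5. In that ring the acetyl group stands on C5, the furan ring on C7 and the formyl group on C3, beside O9. C3 and C7 each keep one hydrogen, and both are drawn as stereocentres.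

A bond's progress is the share made of its change in Wiberg bond order from end to end of the path; the energies, electronic, in the gas phase, at B3LYP-D3(BJ)/def2-SVP, count from the complex of the two partners. 16.1 kcal/mol up to the saddle point, -22.5 kcal/mol from end to end of the path. The saddle point has C5-C7 at 2.08 Å (bond order 0.38) and O9-C3 at 2.28 Å (bond order 0.23). There the two forming bonds have come 32% of their way on the mean; in its class, 1,461 steps computed alike, the median is 26% and eight of ten lie between 21% and 31%: this step lies at the upper edge of that span, within a point of its end. Cut in two at their median reaction energy, -34.6 kcal/mol, these steps part so: the more downhill half has its saddle points at a median of 24%, the other half at 29%: in this class the bonds have come less far at the saddle points of the more downhill steps; this step is of the less downhill half. Its class beside two others computed alike, in the order of their median reaction energies; each gives that median and the median of how far the bonds have come at the saddle points: this step's class, 1,461 steps: -34.6 kcal/mol, 26%; a [3,3]-sigmatropic rearrangement of an allylic cyanate or thiocyanate to an isocyanate or isothiocyanate, 162 steps: -29.8 kcal/mol, 38%; a cheletropic loss of carbon monoxide from a cyclic ketone to a diene, 333 steps: +28.4 kcal/mol, 58%. Within 5 points of the median of this step's class: there lie eight of ten or more of its steps, and so much a next step of the class has to allow for; less far the more downhill that next step is. For steps much like this one the more reliable ωB97M-V/def2-TZVP puts the reaction energy about 13 kcal/mol lower than B3LYP-D3(BJ)/def2-SVP does, which would make it about -36 kcal/mol for this step. At ωB97M-V/def2-TZVP the median reaction energy for this step's class would be about -45 kcal/mol in place of -34.6 kcal/mol.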